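Let us begin with what the forecaster had. It saw the structures, the bonds that change, the level, the medium and the question, and it saw no number of the calculation. We put the same thing on the board: `C[C:1]1=[N+:7]([O-:9])CCC1.c1coc(C[C:5]#[CH:6])n1>>C[C@@:1]12CCC[N:7]1[O:9][CH:6]=[C:5]2Cc1ncco1`. The step drawn here, read from left to right, is a 1,3-dipolar cycloaddition of a nitrone to an alkyne. Partner A is `C[C:1]1=[N+:7]([O-:9])CCC1`, which bears C1, N7 and O9, and partner B is `[CH:6]#[C:5]Cc1ncco1`, which bears C5 and C6.

We read the drawing together. C1 carries the methyl group and sits in the five-membered ring of partner A, bonded to N7, which bears O9. C5 is the internal alkyne carbon, joined to the methylene group that leads to the oxazole ring, and C6 is the terminal one. Two bonds form, C1-C5 and O9-C6, and the product gains a ring of C1, C5, C6, O9 and N7, fused to the old ring along C1-N7.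

From these structures the forecaster reasoned that C1-C5 would join two substituted carbons and make C1 a quaternary centre. It expected that bond to be the longer of the two at the transition state, with the small oxygen O9 reaching the open terminal carbon C6 at a shorter distance. The forecaster assumed an essentially unactivated alkyne. It reasoned that building the quaternary carbon and bending the alkyne would push the barrier up somewhat. It thought that some attraction within the complex would have to be given up as well. The forecaster pictured both new bonds as partly made; it concluded that the transition state would be central.

Now we turn to the calculation. The path has a single stage, and its saddle point has a single imaginary frequency of 426i cm-1.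

We start with the distances. The optimised structure has a C1-C5 distance of 2.27 Å at the transition state. The forecast of 2.28 Å for C1-C5 proved 0.01 Å too long, which counts as a hit. Across the new ring we read an O9-C6 distance of 2.01 Å. The forecast of 2.10 Å for O9-C6 proved 0.09 Å too long, which counts as a hit. At the other end of the path, the closed ring has a C1-C5 distance of 1.52 Å at the product end of the path and an O9-C6 distance of 1.36 Å.

Next we want bond orders and charges, and the charges are IAO charges and the bond orders are of Wiberg's kind, in the IAO basis, at B3LYP-D3(BJ)/def2-SVP. At the saddle point the new bonds carry a C1-C5 bond order of 0.30 at the transition state and an O9-C6 bond order of 0.37. The bonds already present stand at a C1-N7 bond order of 1.34, an N7-O9 bond order of 1.21 and a C5-C6 bond order of 2.46. C1-C5 stands at 31% of its change in bond order, and O9-C6 stands at 33% of its change in bond order. The two forming bonds have made 32% of their change in bond order on average, and we note a synchronicity of 0.97 at the transition state. At the transition state, O9-C6 and C1-C5 are about equally far along. On its position along the path, the blind forecast that the transition state would be central does not hold: the transition state is early.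

Charge moves between the partners as well: partner A has given up 0.08 e of charge at the transition state, and partner B has taken up 0.08 e of charge at the transition state.

That leaves the energies. The setting, unless another is named: electronic energy, ωB97M-V/def2-TZVP//B3LYP-D3(BJ)/def2-SVP, the gas phase, with a barrier measured from the complex of the two partners. For the step as a whole, the calculation has a -38.1 kcal/mol reaction energy in electronic energy between the minima at the two ends of the path at ωB97M-V/def2-TZVP//B3LYP-D3(BJ)/def2-SVP in the gas phase. Getting both partners into their shapes at the saddle point has a price, and the electronic distortion energy of partner B at B3LYP-D3(BJ)/def2-SVP in the gas phase, 13.4 kcal/mol, is smaller than that of partner A, 15.3 kcal/mol. Against that stands an electronic interaction energy of -21.3 kcal/mol between the two distorted partners at the transition state at B3LYP-D3(BJ)/def2-SVP in the gas phase. Counted from the separated molecules, we have a 7.3 kcal/mol barrier in electronic energy above the separated molecules at B3LYP-D3(BJ)/def2-SVP in the gas phase. Counted from the complex, the climb comes out as a 21.8 kcal/mol barrier in electronic energy above the complex of the two partners at ωB97M-V/def2-TZVP//B3LYP-D3(BJ)/def2-SVP in the gas phase. The blind forecast of 18.0 kcal/mol for the barrier in electronic energy above the complex of the two partners at ωB97M-V/def2-TZVP//B3LYP-D3(BJ)/def2-SVP in the gas phase proved 3.8 kcal/mol too low.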